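`CC[CH:3]=[N+:1]=[N-:8].c1coc([C:2]#[N:4])n1`

Five atoms make up the ring in which the bonds change: C3, N1 and N8 come from one molecule, C2 and N4 from the other. Drawn out, the reaction runs `CC[CH:3]=[N+:1]=[N-:8].c1coc([C:2]#[N:4])n1>>CC[C@@H:3]1[N:1]=[N:8][N:4]=[C:2]1c1ncco1`.

The step drawn here, read from left to right, is a 1,3-dipolar cycloaddition of a diazo compound to a cyano group.

On the left stands the diazo compound. C3 carries an ethyl group and one hydrogen and is joined by a double bond to N1, and N1 is joined by a double bond to the terminal N8. N1 bears the formal plus charge, N8 the formal minus charge. Its partner carries a cyano group, in which C2 is joined by a triple bond to N4. That group stands on a five-membered ring with one oxygen and one nitrogen in it.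

Two bonds form, C3-C2 and N8-N4, and these two close the ring. Each end of the diazo unit meets one end of the cyano group: C3 meets carbon C2, and N8 meets nitrogen N4. In the drawn product C3-N1 is a single bond and C2-N4 a double bond, while N1 and N8 carry no formal charge. C3 keeps its ethyl group, and C2, now a ring atom, keeps the other ring.

Two conventions carry through what comes next. Unless the sentence names something else, read every energy as electronic energy at B3LYP-D3(BJ)/def2-SVP in the gas phase and every barrier as measured from the complex of the two partners. Bond orders are Wiberg bond orders in the IAO basis.

Where on the path does the transition state lie? The transition state lies at 42% of the stretch of the path in which the bonds change. At this saddle point the pairs to watch are C3 with C2 and N8 with N4: at 42% of the stretch of the path in which the bonds change, the electronic energy at B3LYP-D3(BJ)/def2-SVP in the gas phase is 11.8 kcal/mol above the complex of the two partners, with C3-C2 at 2.03 Å (bond order 0.41), N8-N4 at 2.40 Å (0.24). The calculation gives a barrier of 11.8 kcal/mol above the complex of the two partners, in electronic energy at B3LYP-D3(BJ)/def2-SVP in the gas phase. Beside it stands a barrier of 13.4 kcal/mol above the complex of the two partners, in electronic energy at ωB97M-V/def2-TZVP//B3LYP-D3(BJ)/def2-SVP in the gas phase.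

How far in bond order have the two forming bonds come at the transition state? The two forming bonds have made 32% of their change in bond order at the transition state, on average: by that measure (under 40% early, over 60% late) it is early; where it lies on the way, in per cent of the stretch, is another measure.

Which of C3-C2 and N8-N4 has come further there? C3-C2 is further along than N8-N4 at the transition state.

Do the two new bonds change at once, or one after the other? Along the path C3-C2 changes before N8-N4. For each bond on its own, C3-C2 is half changed at 47% of the stretch of the path in which the bonds change, and N8-N4 is half changed at 65% of that stretch. The path runs in one stage.

Next on the path stand the same pairs, C3 with C2 and N8 with N4: at 76% of the stretch of the path in which the bonds change, the electronic energy at B3LYP-D3(BJ)/def2-SVP in the gas phase is 2.4 kcal/mol below the complex of the two partners, with C3-C2 at 1.59 Å (bond order 0.88), N8-N4 at 1.96 Å (0.64). The point at 76% of that stretch is not the path's end: its energy stands 14.8 kcal/mol above the minimum at the product end of the path. The step as a whole has a reaction energy that comes to -17.2 kcal/mol between the minima at the two ends of the path, in electronic energy at B3LYP-D3(BJ)/def2-SVP in the gas phase.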